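How high is the barrier for `C/[N+:9]([CH2-:4])=[CH:1]\[C:3](C)=O.C[C:7]#[C:5]c1ncco1>>C[N:9]1[CH2:4][C:7](C)=[C:5](c2ncco2)[C@@H:1]1[C:3](C)=O`, and what does its transition state look like?

Let us begin where somebody with only the drawings would begin. At first sight of the two structures the forecaster thought that the step would build two strong sigma bonds at the expense of one pi bond of the alkyne and the delocalised pi system of the ylide. It reasoned that the step should therefore be strongly exothermic and that the transition state should sit on the early side with both forming bonds still long.

The step drawn here, read from left to right, is a 1,3-dipolar cycloaddition of an azomethine ylide to an alkyne.

Partner A is `[CH2-:4]/[N+:9](C)=[CH:1]/[C:3](C)=O`, which bears C1, C3, C4 and N9, and partner B is `C[C:7]#[C:5]c1ncco1`, which bears C5 and C7.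

Stay with the drawing for a moment, since everything here can be read straight off it. C1 bears an acetyl group and C4 is a bare methylene end, and N9 stands between them with its methyl group. The drawing puts a plus on N9 and a minus on C4. In the other partner, C5 bears an oxazole ring and C7 bears a methyl group. The new bonds C1-C5 and C4-C7 form, C5-C7 drops to a double bond, and C1-N9 drops to a single bond. The product holds a five-membered ring with one nitrogen atom in it.

Now the two ends of the ylide, which the forecaster treated differently. The forecaster judged the bare methylene C4 to be the more nucleophilic end. The acetyl group on C1 was thought to pull electrons away and to leave that end less reactive as a donor. The forecaster reasoned that the oxazole ring on C5 would make the remote carbon C7 the better acceptor. The bond joining those two best-matched ends, C4-C7, was expected to be the shorter of the two, and C1-C5 was expected to stay longer.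

Then the height of the barrier. The forecaster argued that the acetyl group would stabilise the ylide and that the alkyne would be only moderately activated. It expected an alkyne to be somewhat less willing than an alkene. The forecaster assumed that the binding within the complex would add to the climb as well.

With that in hand, let us turn to the calculation and take one question at a time. The saddle point it locates has a single imaginary frequency of 307i cm-1, and the path has a single stage.

Start with the methylene end of the ylide. The optimised structure has C4-C7 at 2.23 Å at the transition state. The forecast of 2.25 Å for C4-C7 turned out 0.02 Å too long, which counts as a hit.

Now the end that carries the acetyl group. Here the computed geometry has C1-C5 at 2.67 Å. The forecast of 2.50 Å for C1-C5 turned out 0.17 Å too short.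

For comparison, the closed ring has C4-C7 at 1.51 Å at the product end of the path and C1-C5 at 1.52 Å. As for the motion along the saddle point, of the stretching of the two forming bonds in the imaginary mode, C4-C7 makes up 86%, and of the stretching of the two forming bonds in the imaginary mode, C1-C5 makes up 14%.

Distances are one view of the structure, and the electrons give another. The bond orders are of Wiberg's kind, in the IAO basis and the charges are IAO charges, at B3LYP-D3(BJ)/def2-SVP. The two new bonds show a bond order of 0.30 for C4-C7 at the transition state and a bond order of 0.14 for C1-C5. Among the bonds already present, the same structure has a bond order of 2.45 for C5-C7, a bond order of 1.15 for C1-C3 and a bond order of 1.36 for C4-N9. Between the partners, partner A has given up 0.14 e of charge at the transition state, and partner B has taken up 0.14 e of charge at the transition state. In terms of progress, C4-C7 has made 29% of its change in bond order at the transition state, and C1-C5 has made 14% of its change in bond order. On average the two forming bonds stand at 22% of their change in bond order, with a synchronicity of 0.66 at the transition state. Concerning the position of the saddle point along the path, the blind forecast that the transition state would be early holds: the transition state is early.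

That leaves the energies, so we need to fix what they mean. Unless something else is named, barriers are counted from the complex of the two partners and given in electronic energy, in the gas phase, at ωB97M-V/def2-TZVP//B3LYP-D3(BJ)/def2-SVP. Across the whole step the calculation gives a reaction energy of -69.6 kcal/mol at ωB97M-V/def2-TZVP//B3LYP-D3(BJ)/def2-SVP in the gas phase, in electronic energy, between the minima at the two ends of the path.

Does the medium move the climb? The barrier, counted from the complex of the two partners, moves by 0.2 kcal/mol on the way from the gas phase into the SMD (solvation model based on density) continuum model of acetonitrile, at B3LYP-D3(BJ)/def2-SVP, in electronic energy: the two values count as about the same. The barrier, counted from the complex of the two partners, moves by 0.2 kcal/mol on the way from the gas phase into the SMD (solvation model based on density) continuum model of toluene, at B3LYP-D3(BJ)/def2-SVP, in electronic energy: the two values count as about the same.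

Now to the climb itself. On the geometries optimised at B3LYP-D3(BJ)/def2-SVP, the saddle point's and those of the minima on both sides, the barrier in electronic energy above the complex of the two partners in the gas phase comes to 8.7 kcal/mol at B3LYP-D3(BJ)/def2-SVP, 9.1 kcal/mol at B3LYP/6-31G(d), 10.0 kcal/mol at M06-2X/6-311+G(d,p), 10.1 kcal/mol at ωB97X-D/6-311+G(d,p) and 9.9 kcal/mol at ωB97M-V/def2-TZVP. The blind forecast of 14.0 kcal/mol for the barrier in electronic energy above the complex of the two partners at ωB97M-V/def2-TZVP//B3LYP-D3(BJ)/def2-SVP in the gas phase turned out 4.1 kcal/mol too high.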